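Which bonds have to be made and broken in `COC(OC)/[N:1]=[C:9](\C)[O:6][c:8]1ccccc1>>COC(OC)[N:1]([C:9](C)=[O:6])[c:8]1ccccc1`, and what sits around them?

The step drawn here, read from left to right, is a Chapman rearrangement.

C8-N1 has to be made and C8-O6 has to be broken. These two bonds share one atom, C8, a ring carbon of the phenyl group. Let us read the left side, `COC(OC)/[N:1]=[C:9](\C)[O:6][c:8]1ccccc1`, atom by atom. N1 is joined to C9 by a double bond and has one further neighbour, a carbon that bears two methoxy groups and one hydrogen. C9 bears a methyl group and O6, and O6 links C9 to C8. The molecule is an imidate whose oxygen carries the phenyl group. Now the right side, `COC(OC)[N:1]([C:9](C)=[O:6])[c:8]1ccccc1`. C8 passes from O6 to N1, taking the phenyl ring with it. N1 ends up with three single bonds, to C8, to C9 and to the carbon with the two methoxy groups. O6 has C9 as its only neighbour. O6-C9 rises to a double bond. C9-N1 drops to a single bond. The product is an amide, in which C9, O6 and the methyl group make up an acetyl group on N1.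

One level serves throughout, B3LYP-D3(BJ)/def2-SVP, and the energies are electronic; the zero of every barrier is the reactant at its lowest located minimum; the structures are the gas-phase ones throughout, and a solvent model is laid on them in single-point calculations.

This step has a barrier of 40.9 kcal/mol in the gas phase and one of 39.7 kcal/mol in a conductor-like polarizable continuum model of acetonitrile: the change of medium shifts the barrier by -1.2 kcal/mol.

With 151 steps of this class counted, a median shift of -2.1 kcal/mol is found, and a span of -3.5 kcal/mol to -1.1 kcal/mol for eight of ten; this step belongs to those counted and lies within that span.

Should a further step of the class come up, its barrier in the gas phase less 2.1 kcal/mol stands for the one in the conductor-like model of acetonitrile; the margin on that is 1.4 kcal/mol (so far does the span reach from its median); that margin is on the change of medium alone; more than half of the median shift is margin here (1.4 kcal/mol of 2.1 kcal/mol): the direction carries to a further step, the size much less so.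

Carried out on this step, the rule gives 40.9 kcal/mol less 2.1 kcal/mol, that is 38.8 kcal/mol; the barrier computed in the conductor-like model of acetonitrile is 39.7 kcal/mol; the gap, 0.9 kcal/mol, lies inside the margin; with nothing taken off the gap would be 1.2 kcal/mol.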